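Let us read the groups off the drawing, atom by atom: `c1ccc([C:6]#[N+:4][CH2-:7])cc1.FC(F)C[C:8]#[CH:5]>>FC(F)C[C:8]1=[CH:5][CH2:7][N:4]=[C:6]1c1ccccc1`. On the left partner a phenyl ring sits on C6. C6 is triply bonded to N4, and N4 carries the positive charge. N4 in turn holds C7, a methylene end with two hydrogens and the negative charge. The chain C6, N4, C7 therefore has a phenyl ring at one terminus and a bare methylene at the other.

On the second partner we have a terminal alkyne. C5 carries the one hydrogen. C8 carries a methylene group, and that methylene is joined to a carbon with two fluorine atoms. Neither of the two alkyne carbons bears fluorine itself.

As drawn, from left to right, this step is a 1,3-dipolar cycloaddition of a nitrile ylide to an alkyne.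

Comparing the two sides, we see that two bonds form, C6-C8 and C7-C5. So the carbon with the phenyl ring meets the alkyne carbon with the side chain, and the methylene end meets the alkyne carbon with the hydrogen. In the drawn product, `FC(F)CC1=CCN=C1c1ccccc1`, we count a five-membered ring with one nitrogen atom. The phenyl group and the difluorinated side chain stand on neighbouring ring carbons there.

Now we need a common language for the numbers. Barriers are counted from the complex of the two partners; unless something else is named they are given in electronic energy, in the gas phase, at B3LYP-D3(BJ)/def2-SVP. For the bonds, bond orders are Wiberg bond orders in the IAO basis.

We walk the path from the reactant end, with one finger on the pair C6 and C8 and one on the pair C7 and C5. 25% into the stretch of the path in which the bonds change, the electronic energy at B3LYP-D3(BJ)/def2-SVP in the gas phase stands at 10.0 kcal/mol above the complex of the two partners; C6-C8 is 2.51 Å long (bond order 0.16), C7-C5 is 2.53 Å long (0.17).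

Where does the transition state lie? The transition state comes at 30% of the stretch of the path in which the bonds change.

How high is it? The calculation gives a barrier of 10.2 kcal/mol in electronic energy above the complex of the two partners at B3LYP-D3(BJ)/def2-SVP in the gas phase. Beside it stands a barrier of 11.2 kcal/mol in electronic energy above the complex of the two partners at ωB97M-V/def2-TZVP//B3LYP-D3(BJ)/def2-SVP in the gas phase.

How far have the bond changes come at that saddle? Judged by how far the bond changes have come at the transition state, 20% on average (under 40% early, over 60% late), the transition state is early; the per cent of the stretch says where it lies on the way, which is another measure. Along the path the bonds change in one stage.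

Beyond the transition state we return to the same four atoms, C6, C8, C7 and C5. 97% into the stretch of the path in which the bonds change, the electronic energy at B3LYP-D3(BJ)/def2-SVP in the gas phase stands at 62.6 kcal/mol below the complex of the two partners; C6-C8 is 1.71 Å long (bond order 0.95), C7-C5 is 1.53 Å long (1.01). The point at 97% of that stretch is not the path's end: its energy stands 24.5 kcal/mol above the minimum at the product end of the path. The computed step as a whole carries a -87.1 kcal/mol reaction energy in electronic energy between the minima at the two ends of the path at B3LYP-D3(BJ)/def2-SVP in the gas phase.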